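The one bond that has to be made in `Fc1cc(F)cc(/[N:9]=[CH:8]/[C:7](C(F)(F)F)=[N+:6]=[N-:1])c1>>Fc1cc(F)cc(-[n:9]2[n:1][n:6][c:7](C(F)(F)F)[cH:8]2)c1` is N9-N1, between the end nitrogen of the diazo unit and the imine nitrogen. No bond has to break outright, yet the bonding along the chain is redrawn: N9-C8 and C7-N6 drop to single bonds and C8-C7 rises to a double bond. The trifluoromethyl group stays on C7 and the difluorophenyl ring stays on N9. The drawn product has a five-membered ring with three adjacent nitrogen atoms. The step drawn here, read from left to right, is a ring closure of an alpha-diazoimine to a 1,2,3-triazole.

What number describes the climb to the saddle point of this step? How far does that number move when the bare electronic energy gives way to another kind of energy, and how far when the same structures are taken to another level of theory? A barrier needs a stated convention. The setting, unless another is named: electronic energy, ωB97M-V/def2-TZVP//B3LYP-D3(BJ)/def2-SVP, the gas phase, with a barrier measured from the reactant at its lowest located minimum. On that footing, the step has a barrier that comes to 8.9 kcal/mol in electronic energy above the reactant at its lowest located minimum at ωB97M-V/def2-TZVP//B3LYP-D3(BJ)/def2-SVP in the gas phase.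

Zero-point energy is the vibrational energy that a molecule keeps even at absolute zero. With this term included, the step has a barrier that comes to 8.7 kcal/mol in electronic energy with zero-point energy above the reactant at its lowest located minimum at ωB97M-V/def2-TZVP//B3LYP-D3(BJ)/def2-SVP in the gas phase. The next kind of energy gives a barrier that comes to 8.1 kcal/mol in enthalpy above the reactant at its lowest located minimum at ωB97M-V/def2-TZVP//B3LYP-D3(BJ)/def2-SVP in the gas phase. The step then has a barrier that comes to 9.4 kcal/mol in free energy (harmonic, 1 atm) above the reactant at its lowest located minimum at ωB97M-V/def2-TZVP//B3LYP-D3(BJ)/def2-SVP in the gas phase. The treatment of the low modes comes next, and the calculation gives a barrier that comes to 9.3 kcal/mol in free energy (low modes after Grimme, 1 atm) above the reactant at its lowest located minimum at ωB97M-V/def2-TZVP//B3LYP-D3(BJ)/def2-SVP in the gas phase. The standard state is the remaining choice, and the harmonic treatment now gives a barrier that comes to 9.4 kcal/mol in free energy (harmonic, 1 M) above the reactant at its lowest located minimum at ωB97M-V/def2-TZVP//B3LYP-D3(BJ)/def2-SVP in the gas phase. The other treatment of the low modes, with the same standard state, gives a barrier that comes to 9.3 kcal/mol in free energy (low modes after Grimme, 1 M) above the reactant at its lowest located minimum at ωB97M-V/def2-TZVP//B3LYP-D3(BJ)/def2-SVP in the gas phase.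

The geometries can also stay fixed while the electronic energy is evaluated anew. One set of structures, the saddle point and the minima on both sides as optimised at B3LYP-D3(BJ)/def2-SVP, gives a barrier in electronic energy above the reactant at its lowest located minimum in the gas phase of 6.3 kcal/mol at B3LYP-D3(BJ)/def2-SVP, 6.1 kcal/mol at B3LYP-D3(BJ)/6-31G(d), 9.6 kcal/mol at M06-2X/6-31G(d), 9.4 kcal/mol at ωB97X-D/def2-TZVP and 8.9 kcal/mol at ωB97M-V/def2-TZVP. Each of these values can be held against the value from the level of the geometries themselves. In one case, set against B3LYP-D3(BJ)/def2-SVP, B3LYP-D3(BJ)/6-31G(d)//B3LYP-D3(BJ)/def2-SVP moves the barrier, counted from the reactant at its lowest located minimum, by 0.2 kcal/mol: the two values count as about the same; both barriers are in electronic energy in the gas phase. In another, set against B3LYP-D3(BJ)/def2-SVP, M06-2X/6-31G(d)//B3LYP-D3(BJ)/def2-SVP raises the barrier, counted from the reactant at its lowest located minimum, by 3.3 kcal/mol; both barriers are in electronic energy in the gas phase. In a third, set against B3LYP-D3(BJ)/def2-SVP, ωB97X-D/def2-TZVP//B3LYP-D3(BJ)/def2-SVP raises the barrier, counted from the reactant at its lowest located minimum, by 3.1 kcal/mol; both barriers are in electronic energy in the gas phase.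

The step ends with a -18.6 kcal/mol reaction energy in electronic energy between the minima at the two ends of the path at B3LYP-D3(BJ)/def2-SVP in the gas phase. It also shows a -22.6 kcal/mol reaction energy in electronic energy between the minima at the two ends of the path at ωB97M-V/def2-TZVP//B3LYP-D3(BJ)/def2-SVP in the gas phase.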